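`CN(C)/[CH:9]=[CH:5]/[CH:4]=[CH2:6].O=C[CH:2]=[CH2:7]`

Which bonds have to be made and broken among the labelled carbons C2, C4, C5, C6, C7 and C9 in `CN(C)/[CH:9]=[CH:5]/[CH:4]=[CH2:6].O=C[CH:2]=[CH2:7]>>CN(C)[C@@H:9]1[CH:5]=[CH:4][CH2:6][C@@H:2](C=O)[CH2:7]1`? As drawn, from left to right, this step is a Diels-Alder reaction.

Two new bonds form, C6-C2 and C9-C7, each joining a carbon of one molecule to a carbon of the other. No bond breaks outright. C5-C9 drops to a single bond. C6-C4 drops to a single bond. C2-C7 drops to a single bond. C4-C5 rises to a double bond.

What does the diene bring to these bonds? The diene `[CH2:6]=[CH:4]/[CH:5]=[CH:9]/N(C)C` is a chain of four carbons, running C9, C5, C4, C6, with its double bonds at C5-C9 and C6-C4. C9 carries the dimethylamino group and one hydrogen, C5 and C4 carry one hydrogen each, and C6 is a methylene end.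

What stands at the reacting atoms of the other molecule? In `[CH2:7]=[CH:2]C=O` the double bond is C2-C7. C2 carries the aldehyde group and one hydrogen, and C7 is a methylene end. The carbon and oxygen of the aldehyde group take part in none of the bond changes.

Which ends meet? C6, the methylene end of the diene, meets C2, the carbon with the aldehyde group. C9, the carbon with the dimethylamino group, meets the methylene end C7. At the saddle point the reacting atoms form a ring of six atoms, and the transition state is exo, with the aldehyde's carbonyl group s-cis to the C2-C7 double bond.

What is new in the product? The product `CN(C)[C@@H:9]1[CH:5]=[CH:4][CH2:6][C@@H:2](C=O)[CH2:7]1` holds a six-membered carbon ring, with its one double bond at C4-C5. C9 now bears the dimethylamino group and C2 the aldehyde group, and C7 is the methylene between them.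

The geometries come from B3LYP-D3(BJ)/def2-SVP; the barriers, electronic energies in the gas phase, count from the separated molecules. Between M06-2X/def2-TZVP and ωB97M-V/def2-TZVP this step's barrier moves by +1.1 kcal/mol: from 17.6 kcal/mol to 18.7 kcal/mol. The 3,831 steps of its class computed alike show +0.7 kcal/mol in the median for that change, eight of ten between -0.2 kcal/mol and +1.2 kcal/mol: this step lies inside that span. In eight of ten or more of these steps the class's median, added to the barrier at M06-2X/def2-TZVP, gave the barrier at ωB97M-V/def2-TZVP to within 0.9 kcal/mol: on a next step of the class computed alike allow for that much. On this step itself 17.6 kcal/mol with the median added gives 18.3 kcal/mol, 0.4 kcal/mol from the 18.7 kcal/mol at ωB97M-V/def2-TZVP: within that allowance.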